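`C=C[C:3]#[N+:6][O-:9].C1CC[C:7](=[S:5])CC1`

Notes for later, starting with what hangs on the reacting atoms. C3 of the nitrile oxide carries a vinyl group, and C7 of the thiocarbonyl partner is a member of a saturated six-membered carbon ring, with a methylene on each side. Drawn out: `C=C[C:3]#[N+:6][O-:9].C1CC[C:7](=[S:5])CC1>>C=C[C:3]1=[N:6][O:9][C:7]2(CCCCC2)[S:5]1`. As drawn, from left to right, this step is a 1,3-dipolar cycloaddition of a nitrile oxide to a thiocarbonyl group.

On the left, C3 is triple-bonded to N6, N6 carries a formal plus charge, and O9 on N6 carries a formal minus charge. The other molecule is uncharged, a cyclohexane ring with C7 double-bonded to S5. On the right stands one neutral molecule. Two bonds form: C3-S5 and O9-C7. No bond breaks outright. C3-N6 is a double bond on the product side, and S5-C7 drops to a single bond. The new ring has five atoms, in the order C3, N6, O9, C7, S5. C3 bears S5, N6 and the vinyl group. C7 is the spiro atom shared by the five-membered ring and the six-membered ring: it bears O9, S5 and two methylenes. N6 and O9 have no formal charge on this side.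

Each reaction energy is taken between the separate, relaxed molecules of the two sides; electronic energies in the gas phase are used throughout; both levels are run on one set of geometries, from B3LYP-D3(BJ)/def2-SVP. This step's reaction energy is -42.7 kcal/mol at B3LYP-D3(BJ)/def2-SVP and -39.5 kcal/mol at B3LYP-D3(BJ)/def2-TZVP, a shift of +3.2 kcal/mol. Over 71 counted steps of this class, the shift has a median of +2.3 kcal/mol, eight of ten from +1.0 kcal/mol to +3.2 kcal/mol; this step is among those counted and lies at the upper end of that span. With a further step of this class in hand, the reaction energy at B3LYP-D3(BJ)/def2-TZVP is estimated as the one at B3LYP-D3(BJ)/def2-SVP plus 2.3 kcal/mol, allowing 1.3 kcal/mol, as far as that span reaches from the median; that margin is on the change of level alone. Worked on this step, -42.7 kcal/mol plus 2.3 kcal/mol makes -40.4 kcal/mol; the calculation at B3LYP-D3(BJ)/def2-TZVP has -39.5 kcal/mol; 0.9 kcal/mol apart, inside the margin. This step's reaction energy is better taken from ωB97M-V/def2-TZVP, which on the same geometries gives -49.8 kcal/mol.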